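We have the same two molecules on the board for both channels: `N[O:8][CH3:9]` and `C/[CH:7]=[CH:4]\O`. In the reactants, O8 carries the methyl carbon C9 on one side and the amino group on the other. The second molecule has a double bond between C4 and C7; C4 bears the hydroxyl group and C7 bears a methyl group. In both channels C9-O8 breaks and its two atoms add to the two carbons of the double bond. The fork lies in which atom goes to which carbon.

In channel 2 we write `N[O:8][CH3:9].C/[CH:7]=[CH:4]\O>>C[C@@H:7]([O:8]N)[C@H:4](O)[CH3:9]`. Here C9-C4 forms and O8-C7 forms, which gives `C[C@@H](O)[C@@H](C)ON`, with the hydroxyl group and the aminooxy group on neighbouring carbons. In channel 1 we write `N[O:8][CH3:9].C/[CH:7]=[CH:4]\O>>C[CH:7]([CH:4](O)[O:8]N)[CH3:9]`. Here C9-C7 forms and O8-C4 forms, which gives `C[CH:7]([CH3:9])[CH:4](O)[O:8]N`, with both oxygen substituents on C4. In either product C4-C7 drops to a single bond. In either channel the reacting atoms C9, O8, C4 and C7 form a ring of four atoms at the transition state.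

What do we want to know? How long are the three forming and breaking bonds at each saddle point? How far has each changed there? How high is each barrier?

We take channel 2 to begin with. Its optimised saddle point has lengths of 2.33 Å for C9-C4 and 1.98 Å for O8-C7 and 2.10 Å for C9-O8 at the transition state of channel 2. Setting the two bonds to O8 side by side, C9-O8 at the transition state of channel 2, 2.10 Å, is longer than O8-C7, 1.98 Å. Before we speak of how far a bond has changed, a word on the measure: by bond order is meant the Wiberg bond order in the IAO basis, at B3LYP-D3(BJ)/def2-SVP on the data set's geometries. On the two new bonds, C9-C4 and O8-C7 are about equally far along at the transition state of channel 2.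

Now channel 1. Its saddle point shows lengths of 2.28 Å for C9-C7 and 2.01 Å for O8-C4 and 2.09 Å for C9-O8 at the transition state of channel 1. Again for the two bonds to O8, C9-O8 at the transition state of channel 1, 2.09 Å, is longer than O8-C4, 2.01 Å. By bond order, C9-O8 is further along than O8-C4 at the transition state of channel 1.

Where does each saddle point stand between its two sides? In the calculation the transition state is central in both channels. On what the two pictures share, the two channels are about the same in the C9-O8 distance, the mean share of their change in bond order that the three forming and breaking bonds have made and the synchronicity, all at the transition state.

Now we need energies, and with them a convention: the level is B3LYP-D3/TZVP in the gas phase and the energies are given in electronic energy, unless something else is named; a barrier is counted from the separate reactants, each as the data set optimised it on its own. The energies are the RGD1 data set's own, at B3LYP-D3/TZVP; the set assigned each saddle point to its reaction with a trained classifier and reports no path followed from any of them at a DFT level; bond orders and charges are ours, at B3LYP-D3(BJ)/def2-SVP on the data set's geometries.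

We look at the product sides, where the two oxygen substituents sit differently: the reaction energy in electronic energy at B3LYP-D3/TZVP in the gas phase (between the molecules of the two sides, each as the data set optimised it on its own) on channel 1, -31.1 kcal/mol, is lower than that on channel 2, -24.0 kcal/mol.

And the barriers from the common zero? The computed result is that going from channel 1 to channel 2 raises the barrier in electronic energy at B3LYP-D3/TZVP in the gas phase (above the separate reactants, each as the data set optimised it on its own) by 2.5 kcal/mol, from 64.3 kcal/mol to 66.8 kcal/mol.

For the verdict, channel 1 and channel 2 lie too close to name a winner.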